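I start from the reaction as drawn: `C[CH2:6][S:8][S@@:9](C#N)=[O:4]>>C[CH:6]=[S:8].N#C[S:9][OH:4]`. H6-O4 has to form. H6-C6 has to break, and so does S8-S9. C6-S8 rises to a double bond. S9-O4 drops to a single bond. C6 carries the methyl group, and S9 keeps the cyano group. One molecule goes in and two come out, `CC=S` and `N#CSO`. The step drawn here, read from left to right, is a syn elimination of a thiosulfinate over five centres, giving a thiocarbonyl compound and a sulfenic acid.

Now I fix the ground I stand on. The saddle point and the minima on both sides were optimised at B3LYP-D3(BJ)/def2-SVP, in the gas phase. At that saddle point the reacting atoms form a ring of five atoms. I count them off: C6, H6, O4, S9, S8. Every other level is a single point on those geometries. That leaves me three questions. What does each other level do to the barrier? How high is the barrier at each level? What is the reaction energy at each? Unless the sentence names something else, read every energy as electronic energy at B3LYP-D3(BJ)/def2-SVP in the gas phase and every barrier as measured from the reactant at its lowest located minimum.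

I take the shifts now, and I begin with the dispersion term. At B3LYP-D3(BJ)/def2-SVP, in electronic energy, the D3(BJ) dispersion term moves the barrier, counted from the reactant at its lowest located minimum, by 0.6 kcal/mol: the two values count as about the same. The next level keeps the basis set and has another functional. There, from B3LYP-D3(BJ)/def2-SVP to ωB97X-D/def2-SVP//B3LYP-D3(BJ)/def2-SVP the barrier, counted from the reactant at its lowest located minimum, rises by 3.6 kcal/mol; both barriers are in electronic energy in the gas phase. Then I take a level with another functional and another basis set. Here, from B3LYP-D3(BJ)/def2-SVP to M06-2X/6-311+G(d,p)//B3LYP-D3(BJ)/def2-SVP the barrier, counted from the reactant at its lowest located minimum, rises by 4.6 kcal/mol; both barriers are in electronic energy in the gas phase. Two levels remain, and they share one basis set. For the one, from B3LYP-D3(BJ)/def2-SVP to PBE0-D3(BJ)/def2-TZVP//B3LYP-D3(BJ)/def2-SVP the barrier, counted from the reactant at its lowest located minimum, rises by 9.4 kcal/mol; both barriers are in electronic energy in the gas phase. For the other, from B3LYP-D3(BJ)/def2-SVP to ωB97M-V/def2-TZVP//B3LYP-D3(BJ)/def2-SVP the barrier, counted from the reactant at its lowest located minimum, rises by 12.5 kcal/mol; both barriers are in electronic energy in the gas phase.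

Now I write down the barriers themselves, in the same order. My starting point is a 15.1 kcal/mol barrier at B3LYP-D3(BJ)/def2-SVP in the gas phase, in electronic energy, above the reactant at its lowest located minimum. Next I note a 14.5 kcal/mol barrier at B3LYP/def2-SVP//B3LYP-D3(BJ)/def2-SVP in the gas phase, in electronic energy, above the reactant at its lowest located minimum. The calculation then has an 18.7 kcal/mol barrier at ωB97X-D/def2-SVP//B3LYP-D3(BJ)/def2-SVP in the gas phase, in electronic energy, above the reactant at its lowest located minimum. Then comes a 19.7 kcal/mol barrier at M06-2X/6-311+G(d,p)//B3LYP-D3(BJ)/def2-SVP in the gas phase, in electronic energy, above the reactant at its lowest located minimum. After that I have a 24.5 kcal/mol barrier at PBE0-D3(BJ)/def2-TZVP//B3LYP-D3(BJ)/def2-SVP in the gas phase, in electronic energy, above the reactant at its lowest located minimum. The last barrier is a 27.6 kcal/mol barrier at ωB97M-V/def2-TZVP//B3LYP-D3(BJ)/def2-SVP in the gas phase, in electronic energy, above the reactant at its lowest located minimum.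

That leaves the third question, and I keep the same order. I begin with a 5.5 kcal/mol reaction energy at B3LYP-D3(BJ)/def2-SVP in the gas phase, in electronic energy, between the separate, relaxed molecules of the two sides. Next stands a -0.8 kcal/mol reaction energy at B3LYP/def2-SVP//B3LYP-D3(BJ)/def2-SVP in the gas phase, in electronic energy, between the separate, relaxed molecules of the two sides. I then write a 2.5 kcal/mol reaction energy at ωB97X-D/def2-SVP//B3LYP-D3(BJ)/def2-SVP in the gas phase, in electronic energy, between the separate, relaxed molecules of the two sides. The next entry is a 0.0 kcal/mol reaction energy at M06-2X/6-311+G(d,p)//B3LYP-D3(BJ)/def2-SVP in the gas phase, in electronic energy, between the separate, relaxed molecules of the two sides. Then comes a 17.1 kcal/mol reaction energy at PBE0-D3(BJ)/def2-TZVP//B3LYP-D3(BJ)/def2-SVP in the gas phase, in electronic energy, between the separate, relaxed molecules of the two sides. I close with an 11.5 kcal/mol reaction energy at ωB97M-V/def2-TZVP//B3LYP-D3(BJ)/def2-SVP in the gas phase, in electronic energy, between the separate, relaxed molecules of the two sides.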